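Notes to self, starting at the reactant end, where the two molecules are still whole and no bond has changed. One partner is `Cl[C:3]#[N+:5][O-:8]`. It is a chain of four atoms: chlorine on C3, C3 triply bonded to N5, and N5 bonded to O8, with the formal plus on N5 and the formal minus on O8. The other partner is `O=C/[CH:4]=[CH:9]/c1ccco1`. Here C4 and C9 are the two carbons of the double bond; C4 carries the aldehyde group and C9 carries the furan ring. The product is `O=C[C@H:4]1[O:8][N:5]=[C:3](Cl)[C@@H:9]1c1ccco1`.

Reading the drawings against each other gives the bookkeeping. Two bonds form: C3-C9 forms between the chlorine-bearing carbon and the furan-bearing carbon, and O8-C4 forms between the oxygen end and the aldehyde-bearing carbon. Inside the partners, C3-N5 drops to a double bond. C9-C4 drops to a single bond. The product ring as drawn holds five atoms, namely C4, O8, N5, C3 and C9. At the saddle point the reacting atoms make a ring of five as well, and the aldehyde's carbonyl group is s-cis to the reacting C9-C4 double bond.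

Questions I want settled as I walk along the path. Does the path have a stop somewhere between the two ends? Where in the stretch of bond changes does the top lie? How long are the two new bonds there, and what are their bond orders? How high is the top? And where along the stretch does each of the two new bonds reach its midpoint?

Two conventions, so that I can still read this later. On the electron bookkeeping, the charges are IAO charges and the bond orders are of Wiberg's kind, in the IAO basis. On energies, unless something else is named, an energy here is an electronic energy at B3LYP-D3(BJ)/def2-SVP in the gas phase, and a barrier is counted from the complex of the two partners.

On the number of stops, the path runs in one stage. That leaves one top to locate, and the transition state comes at 31% of the stretch of the path in which the bonds change. As a verdict on that position, judged by how far the bond changes have come, the transition state is early.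

Now the top itself. The things to look at are the two gaps across which the partners are joining, the carbon-carbon one and the oxygen-carbon one, each with its bond order. In the optimised path, 31% into the stretch of the path in which the bonds change, the electronic energy at B3LYP-D3(BJ)/def2-SVP in the gas phase stands at 9.9 kcal/mol above the complex of the two partners; C3-C9 is 2.18 Å long (bond order 0.30), O8-C4 is 2.37 Å long (0.19).

The height, stated as a barrier: the path's own level has a barrier in electronic energy above the complex of the two partners at B3LYP-D3(BJ)/def2-SVP in the gas phase that comes to 9.9 kcal/mol. A single-point energy on the same geometries yields a barrier in electronic energy above the complex of the two partners at ωB97M-V/def2-TZVP//B3LYP-D3(BJ)/def2-SVP in the gas phase that comes to 12.7 kcal/mol.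

Next, the midpoints of the two new bonds, each taken by itself. For the carbon-carbon bond, C3-C9 is half changed at 43% of the stretch of the path in which the bonds change. For the oxygen-carbon bond, O8-C4 is half changed at 57% of that stretch.

Finally a point on the product side of the top. The same two distances and bond orders are what to read there, next to the energy relative to the complex. In the calculation, 76% into the stretch of the path in which the bonds change, the electronic energy at B3LYP-D3(BJ)/def2-SVP in the gas phase stands at 12.6 kcal/mol below the complex of the two partners; C3-C9 is 1.63 Å long (bond order 0.87), O8-C4 is 1.92 Å long (0.64).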